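What the forecaster had in front of it was a pair of drawings, the list of bonds that change, and the method to be used; it had no geometry, no energy and no number from the calculation. The starting material is `C=[CH:4]/[C:8](C)=[NH+:3]\[CH2-:1]`, drawn with a formal negative charge on the methylene carbon C1 and a formal positive charge on the nitrogen N3 next to it. N3 is double-bonded to C8, which carries a methyl group and a vinyl group, and C4 is the vinyl carbon attached to C8. C4 holds the hydrogen H4 that moves. In the product `C=[C:4]=[C:8](C)[NH:3][CH3:1]` no formal charges are left. C1-H4 forms and C4-H4 breaks, so C1 ends up as part of a methyl group on nitrogen; C8-N3 drops to a single bond, and C8-C4 rises to a double bond, which leaves C4 doubly bonded on both sides.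

The forecaster reasoned that the negatively charged C1 would act as a strong base sitting close to the hydrogen it has to take. It pictured the hydrogen passing through a cyclic array made of C4, C8, N3, C1 and H4, and it thought that this array would force a bent transfer. It argued that the bond from a vinyl carbon to hydrogen should be strong and not very acidic, and that this should keep the barrier from being tiny. Weighing the strong nearby base against the strong bond, the forecaster expected a barrier of middling height. It also reasoned that the collapse of the two charges should release energy, so the transition state should look like the starting material. From that the forecaster expected C4-H4 to be only somewhat stretched at the top, and it expected C1-H4 to be still rather long there.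

Now to the optimised saddle point, beginning with the geometry around the moving hydrogen. H4 starts out on the vinyl carbon, with C4-H4 measuring 1.10 Å at the reactant end of the path. At the top of the path the calculation has C4-H4 measuring 1.37 Å at the transition state. On this breaking bond, the forecast of 1.30 Å for C4-H4 was 0.07 Å too short, which counts as a hit. The new contact to the methylene carbon appears as C1-H4 measuring 1.49 Å. The forecast of 1.45 Å for C1-H4 was 0.04 Å too short, which counts as a hit. The vibration that carries the structure over the top is a single imaginary frequency of 1385i cm-1, and within it C1-H4 makes up 53% of the stretching of the two forming and breaking bonds in the imaginary mode.

The height of the climb comes next, and a convention is needed for it: energies are given in electronic energy at ωB97M-V/def2-TZVP//B3LYP-D3(BJ)/def2-SVP in the gas phase, unless something else is named, and a barrier is counted from the minimum at the reactant end of the path. For the hydrogen shift the computed result is a barrier in electronic energy above the minimum at the reactant end of the path at ωB97M-V/def2-TZVP//B3LYP-D3(BJ)/def2-SVP in the gas phase that comes to 22.8 kcal/mol. As to that height, the blind forecast of 21.0 kcal/mol for the barrier in electronic energy above the minimum at the reactant end of the path at ωB97M-V/def2-TZVP//B3LYP-D3(BJ)/def2-SVP in the gas phase was 1.8 kcal/mol too low, which counts as a hit. The other side of the hill ends at a reaction energy of -16.2 kcal/mol in electronic energy between the minima at the two ends of the path at ωB97M-V/def2-TZVP//B3LYP-D3(BJ)/def2-SVP in the gas phase.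

What remains is where along the way the saddle point lies, and bond orders speak to that. A word on terms: by bond order is meant the Wiberg bond order in the IAO basis, by charge the IAO charge, at B3LYP-D3(BJ)/def2-SVP. The hydrogen is shared between its two carbons, with C4-H4 with a bond order of 0.50 at the transition state and C1-H4 with a bond order of 0.43. Counted as progress, C4-H4 has covered 47% of the way to its product bond order, and C1-H4 has covered 46% of the way to its product bond order. The carbon skeleton shows C8-C4 with a bond order of 1.42. Concerning the position of the saddle point, the blind forecast that the transition state would be early does not hold: this is a central transition state.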